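Take this step: `C[C:9](=O)[O:7]/[CH:5]=[CH:1]\[CH:6]=[N:4]\c1ccccc1F>>C[C:9](=O)[N:4](c1ccccc1F)/[CH:6]=[CH:1]\[CH:5]=[O:7]`. Start with the bonds you have to make and break: N4-C9 forms and O7-C9 breaks. C9 is the carbonyl carbon of the acyl group, which carries a methyl group and stands on O7 at the left and on N4, beside the fluorophenyl ring, at the right. The drawing also changes along the chain between those two atoms: C5-O7 rises to a double bond, C6-C1 rises to a double bond, N4-C6 drops to a single bond and C1-C5 drops to a single bond.

The step drawn here, read from left to right, is a 1,5-shift of an acyl group from oxygen to nitrogen.

Now ask yourself: how high is the saddle point between these two structures? Does its height depend on the kind of energy you quote? And from which point do you count it?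

One convention comes before any energy: barriers are counted from the reactant at its lowest located minimum; unless something else is named they are given in electronic energy, in the gas phase, at ωB97M-V/def2-TZVP//B3LYP-D3(BJ)/def2-SVP. On that footing, the calculation gives the step a 15.3 kcal/mol barrier in electronic energy above the reactant at its lowest located minimum at ωB97M-V/def2-TZVP//B3LYP-D3(BJ)/def2-SVP in the gas phase.

What happens when zero-point energy enters? The step then has a 15.0 kcal/mol barrier in electronic energy with zero-point energy above the reactant at its lowest located minimum at ωB97M-V/def2-TZVP//B3LYP-D3(BJ)/def2-SVP in the gas phase. Seen at the geometry's own method, going from electronic energy to electronic energy with zero-point energy at B3LYP-D3(BJ)/def2-SVP in the gas phase moves the barrier, counted from the reactant at its lowest located minimum, by 0.3 kcal/mol, which counts as about the same.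

And enthalpy? Here you find a 14.2 kcal/mol barrier in enthalpy above the reactant at its lowest located minimum at ωB97M-V/def2-TZVP//B3LYP-D3(BJ)/def2-SVP in the gas phase.

Now go on to free energy, where the step has a 17.5 kcal/mol barrier in free energy (harmonic, 1 atm) above the reactant at its lowest located minimum at ωB97M-V/def2-TZVP//B3LYP-D3(BJ)/def2-SVP in the gas phase. Going from electronic energy to free energy (harmonic, 1 atm) at B3LYP-D3(BJ)/def2-SVP in the gas phase raises the barrier, counted from the reactant at its lowest located minimum, by 2.2 kcal/mol.

The soft vibrations can be treated another way. The treatment of low modes after Grimme places each vibration's entropy between that of a harmonic oscillator and that of a free rotor, nearer the rotor the softer the vibration, while zero-point energy and enthalpy stay harmonic. With it, the step has a 16.6 kcal/mol barrier in free energy (low modes after Grimme, 1 atm) above the reactant at its lowest located minimum at ωB97M-V/def2-TZVP//B3LYP-D3(BJ)/def2-SVP in the gas phase. Going from electronic energy to free energy (low modes after Grimme, 1 atm) at B3LYP-D3(BJ)/def2-SVP in the gas phase raises the barrier, counted from the reactant at its lowest located minimum, by 1.3 kcal/mol.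

What about the standard state? Change it, and the harmonic treatment gives a 17.5 kcal/mol barrier in free energy (harmonic, 1 M) above the reactant at its lowest located minimum at ωB97M-V/def2-TZVP//B3LYP-D3(BJ)/def2-SVP in the gas phase. The treatment after Grimme gives a 16.6 kcal/mol barrier in free energy (low modes after Grimme, 1 M) above the reactant at its lowest located minimum at ωB97M-V/def2-TZVP//B3LYP-D3(BJ)/def2-SVP in the gas phase.

Where else can the count begin? The path has a starting point of its own, and there you meet an 11.0 kcal/mol barrier in electronic energy above the minimum at the reactant end of the path at ωB97M-V/def2-TZVP//B3LYP-D3(BJ)/def2-SVP in the gas phase.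

Where does the step lead? It has a reaction energy in electronic energy between the minima at the two ends of the path at ωB97M-V/def2-TZVP//B3LYP-D3(BJ)/def2-SVP in the gas phase that comes to -3.4 kcal/mol. It shows a reaction energy in electronic energy between the minima at the two ends of the path at B3LYP-D3(BJ)/def2-SVP in the gas phase that comes to -4.1 kcal/mol.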